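`c1ccc([N-:7][N+:1]#[CH:2])cc1.CCO[C:9]#[CH:8]`

Let us begin with the ring of five reacting atoms that we can sketch on the board: N7, N1 and C2 from one partner, C9 and C8 from the other. We write the whole reaction out, so that each label has its place: `c1ccc([N-:7][N+:1]#[CH:2])cc1.CCO[C:9]#[CH:8]>>CCO[c:9]1[cH:2][n:1][n:7](-c2ccccc2)[cH:8]1`.

As drawn, from left to right, this step is a 1,3-dipolar cycloaddition of a nitrile imine to an alkyne.

Let us read the left side slowly. In one partner, a phenyl group stands on N7, which carries the formal negative charge. N7 is bonded to N1, which carries the formal positive charge, and N1 is joined by a triple bond to C2, a carbon with one hydrogen. In the other partner, C9 and C8 are joined by a triple bond. C9 carries the ethoxy group through its oxygen, and C8 carries one hydrogen.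

Now the right side. The new ring as drawn has five atoms: the ethoxy group stands on C9, the phenyl group stands on N7, C8 bridges N7 and C9, and C2 bridges C9 and N1. Two bonds must form to close that ring: C2-C9 and N7-C8. Each of them links one partner to the other. We keep N1-N7, C2-N1 and C9-C8 on the board as well: each links the same two atoms on both sides of the arrow.

We agree on our terms now. For the energies: unless something else is named, barriers are counted from the complex of the two partners and given in electronic energy, in the gas phase, at B3LYP-D3(BJ)/def2-SVP. For the bonds: bond orders are Wiberg bond orders in the IAO basis and charges are IAO charges.

We walk from the reactant end. Our eyes go to C2 and C9, and to N7 and C8. 2% into the stretch of the path in which the bonds change, the electronic energy at B3LYP-D3(BJ)/def2-SVP in the gas phase stands at 8.3 kcal/mol above the complex of the two partners; C2-C9 is 2.51 Å long (bond order 0.08), N7-C8 is 2.71 Å long (0.06).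

C2-C9 and N7-C8 stay on the board as we move on. Where does the transition state lie? The transition state is reached at 16% of the stretch of the path in which the bonds change.

How high is that saddle point? The calculation gives a barrier that comes to 10.5 kcal/mol in electronic energy above the complex of the two partners at B3LYP-D3(BJ)/def2-SVP in the gas phase. Beside it stands a barrier that comes to 12.4 kcal/mol in electronic energy above the complex of the two partners at ωB97M-V/def2-TZVP//B3LYP-D3(BJ)/def2-SVP in the gas phase.

How far have the two forming bonds come there? At the transition state the two forming bonds stand, on average, at 15% of their change in bond order; under 40% counts as early and over 60% as late, so it is early; the per cent of the stretch measures something else, the place on the way. The path runs in one stage.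

Now we go on toward the product side and look at C2-C9 and N7-C8 again, the two links of the new ring. 97% into the stretch of the path in which the bonds change, the electronic energy at B3LYP-D3(BJ)/def2-SVP in the gas phase stands at 76.0 kcal/mol below the complex of the two partners; C2-C9 is 1.43 Å long (bond order 1.19), N7-C8 is 1.50 Å long (1.10). The point at 97% of that stretch is not the path's end: its energy stands 30.2 kcal/mol above the minimum at the product end of the path. For the whole path, the calculation gives a reaction energy that comes to -106.2 kcal/mol in electronic energy between the minima at the two ends of the path at B3LYP-D3(BJ)/def2-SVP in the gas phase.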